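Look at the atoms that react in `CC[N+:4](=[CH2:6])[O-:9].CC(C)OC[C:1]#[CH:2]>>CC[N:4]1[CH2:6][CH:2]=[C:1](COC(C)C)[O:9]1`. N4 carries an ethyl group and O9, with a formal positive charge on N4 and a formal negative charge on O9. C6 is a bare methylene end, double-bonded to N4. Across from it stands the alkyne: C2 bears one hydrogen and C1 bears the isopropoxymethyl group. Which bonds must form? C6-C2 and O9-C1 are the new bonds, and C6-N4 drops to a single bond. The product `CCN1CC=C(COC(C)C)O1` holds a ring of five atoms.

The step drawn here, read from left to right, is a 1,3-dipolar cycloaddition of a nitrone to an alkyne.

What would you guess from the drawing alone? The forecaster reasoned that an alkyne should face a barrier above that of an alkene, because distorting the linear alkyne would cost more. It also thought that this unactivated partner would offer little electronic help. For the whole step, the forecaster reasoned that trading the triple bond and the polar double bond of the nitrone for two sigma bonds and a ring double bond should be strongly exothermic. It also reasoned that the weak nitrogen-oxygen bond would remain and temper that gain.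

So how high is the climb? One convention comes before any number: unless something else is named, barriers are counted from the separated molecules and given in electronic energy, in the gas phase, at ωB97M-V/def2-TZVP//B3LYP-D3(BJ)/def2-SVP. For this step the calculation finds a barrier of 11.2 kcal/mol at ωB97M-V/def2-TZVP//B3LYP-D3(BJ)/def2-SVP in the gas phase, in electronic energy, above the separated molecules. The blind forecast of 18.0 kcal/mol for the barrier in electronic energy above the separated molecules at ωB97M-V/def2-TZVP//B3LYP-D3(BJ)/def2-SVP in the gas phase came out 6.8 kcal/mol too high.

Now change the kind of energy, one term at a time. With zero-point energy you arrive at a barrier of 12.3 kcal/mol at ωB97M-V/def2-TZVP//B3LYP-D3(BJ)/def2-SVP in the gas phase, in electronic energy with zero-point energy, above the separated molecules. Enthalpy brings a barrier of 11.8 kcal/mol at ωB97M-V/def2-TZVP//B3LYP-D3(BJ)/def2-SVP in the gas phase, in enthalpy, above the separated molecules. The free-energy count comes to a barrier of 24.5 kcal/mol at ωB97M-V/def2-TZVP//B3LYP-D3(BJ)/def2-SVP in the gas phase, in free energy (harmonic, 1 atm), above the separated molecules.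

What are low modes after Grimme? That treatment gives each vibration an entropy between that of a harmonic oscillator and that of a free rotor, the softer the vibration the closer to the rotor. This treatment yields a barrier of 25.6 kcal/mol at ωB97M-V/def2-TZVP//B3LYP-D3(BJ)/def2-SVP in the gas phase, in free energy (low modes after Grimme, 1 atm), above the separated molecules. With the other standard state you reach a barrier of 22.6 kcal/mol at ωB97M-V/def2-TZVP//B3LYP-D3(BJ)/def2-SVP in the gas phase, in free energy (harmonic, 1 M), above the separated molecules and a barrier of 23.7 kcal/mol at ωB97M-V/def2-TZVP//B3LYP-D3(BJ)/def2-SVP in the gas phase, in free energy (low modes after Grimme, 1 M), above the separated molecules.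

From where do you count? Take the other starting point, and the climb comes out as a barrier of 16.5 kcal/mol at ωB97M-V/def2-TZVP//B3LYP-D3(BJ)/def2-SVP in the gas phase, in electronic energy, above the complex of the two partners. In free energy the same start brings a barrier of 19.5 kcal/mol at ωB97M-V/def2-TZVP//B3LYP-D3(BJ)/def2-SVP in the gas phase, in free energy (harmonic, 1 atm), above the complex of the two partners. Counted from the complex of the two partners the barrier in electronic energy at B3LYP-D3(BJ)/def2-SVP in the gas phase is 6.9 kcal/mol higher than counted from the separated molecules. The depth of the complex is no sharp number here: in a double-zeta basis close partners borrow each other's basis functions, and that lowers both the complex and the transition state by a few kcal/mol against the separated molecules.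

Where does the step lead? The path has a -46.4 kcal/mol reaction energy at ωB97M-V/def2-TZVP//B3LYP-D3(BJ)/def2-SVP in the gas phase, in electronic energy, between the minima at the two ends of the path. The smaller basis gives a -44.9 kcal/mol reaction energy at B3LYP-D3(BJ)/def2-SVP in the gas phase, in electronic energy, between the minima at the two ends of the path. The step shows a -52.1 kcal/mol reaction energy at ωB97M-V/def2-TZVP//B3LYP-D3(BJ)/def2-SVP in the gas phase, in electronic energy, between the separate, relaxed molecules of the two sides. The blind forecast of -45.0 kcal/mol for the reaction energy in electronic energy between the separate, relaxed molecules of the two sides at ωB97M-V/def2-TZVP//B3LYP-D3(BJ)/def2-SVP in the gas phase came out 7.1 kcal/mol too high.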